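`C[C:2]1=[CH:1][C:6](=O)[C@:5]1(C)Oc1ccccc1`

As a synthetic chemist I start with the drawing. The four-membered ring has a ketone carbon at C6, and C6 is bonded to C5. C5 carries a methyl group and a phenoxy group. Its neighbour C2 carries a second methyl group and is double-bonded to C1, which has one hydrogen and ties the alkene back to C6.

The change as drawn is `C[C:2]1=[CH:1][C:6](=O)[C@:5]1(C)Oc1ccccc1>>C/[C:2]([CH:1]=[C:6]=O)=[C:5](/C)Oc1ccccc1`. As drawn, from left to right, this step is an electrocyclic ring opening of a cyclobutenone to a vinylketene.

One bond breaks: C6-C5 breaks, and the ring is gone. C6-C1 rises to a double bond, C2-C5 rises to a double bond, and C1-C2 drops to a single bond.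

Anyone planning to make this ring wants to know how high the climb is. But which number is that? What happens to it when the kind of energy changes, when the level changes, and when the medium changes?

The level is ωB97M-V/def2-TZVP//B3LYP-D3(BJ)/def2-SVP in the gas phase, the energies are given in electronic energy and a barrier is counted from the reactant at its lowest located minimum, unless something else is named. The ring opening faces a 27.6 kcal/mol barrier at ωB97M-V/def2-TZVP//B3LYP-D3(BJ)/def2-SVP in the gas phase, in electronic energy, above the reactant at its lowest located minimum.

That is the bare electronic energy, and the vibrations come next. Bringing in zero-point energy, the step shows a 26.0 kcal/mol barrier at ωB97M-V/def2-TZVP//B3LYP-D3(BJ)/def2-SVP in the gas phase, in electronic energy with zero-point energy, above the reactant at its lowest located minimum. Enthalpy is the next kind of energy, and here the step shows a 26.0 kcal/mol barrier at ωB97M-V/def2-TZVP//B3LYP-D3(BJ)/def2-SVP in the gas phase, in enthalpy, above the reactant at its lowest located minimum. Free energy is the kind I reach for when planning a reaction, and the calculation has a 26.0 kcal/mol barrier at ωB97M-V/def2-TZVP//B3LYP-D3(BJ)/def2-SVP in the gas phase, in free energy (harmonic, 1 atm), above the reactant at its lowest located minimum.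

The treatment of low modes after Grimme gives each vibration an entropy between that of a harmonic oscillator and that of a free rotor, closer to the rotor the softer the vibration, while zero-point energy and enthalpy stay harmonic. With that treatment the saddle point sits at a 26.1 kcal/mol barrier at ωB97M-V/def2-TZVP//B3LYP-D3(BJ)/def2-SVP in the gas phase, in free energy (low modes after Grimme, 1 atm), above the reactant at its lowest located minimum.

The standard state is the remaining choice among the kinds of energy. Under the other standard state, the harmonic treatment brings a 26.0 kcal/mol barrier at ωB97M-V/def2-TZVP//B3LYP-D3(BJ)/def2-SVP in the gas phase, in free energy (harmonic, 1 M), above the reactant at its lowest located minimum. The low-mode treatment under that standard state brings a 26.1 kcal/mol barrier at ωB97M-V/def2-TZVP//B3LYP-D3(BJ)/def2-SVP in the gas phase, in free energy (low modes after Grimme, 1 M), above the reactant at its lowest located minimum.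

Now I keep the geometries and change the method that prices them. One set of structures, the saddle point and the minima on both sides as optimised at B3LYP-D3(BJ)/def2-SVP, gives a barrier in electronic energy above the reactant at its lowest located minimum in the gas phase of 24.4 kcal/mol at B3LYP-D3(BJ)/def2-SVP, 24.2 kcal/mol at B3LYP-D3(BJ)/6-31G(d), 28.0 kcal/mol at ωB97X-D/def2-TZVP and 27.6 kcal/mol at ωB97M-V/def2-TZVP.

I also want each change against the level that produced the geometries. In one comparison, from B3LYP-D3(BJ)/def2-SVP to B3LYP-D3(BJ)/6-31G(d)//B3LYP-D3(BJ)/def2-SVP the barrier, counted from the reactant at its lowest located minimum, moves by 0.2 kcal/mol: the two values count as about the same; both barriers are in electronic energy in the gas phase. In the other, from B3LYP-D3(BJ)/def2-SVP to ωB97X-D/def2-TZVP//B3LYP-D3(BJ)/def2-SVP the barrier, counted from the reactant at its lowest located minimum, rises by 3.6 kcal/mol; both barriers are in electronic energy in the gas phase.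

The remaining setting is the medium around the molecule. For the first solvent, going from the gas phase to a conductor-like polarizable continuum model of toluene at B3LYP-D3(BJ)/def2-SVP, in electronic energy, moves the barrier, counted from the reactant at its lowest located minimum, by 0.9 kcal/mol: the two values count as about the same. For the second solvent, going from the gas phase to a conductor-like polarizable continuum model of acetonitrile at B3LYP-D3(BJ)/def2-SVP, in electronic energy, raises the barrier, counted from the reactant at its lowest located minimum, by 1.6 kcal/mol. With the other model of that solvent, going from the gas phase to the SMD (solvation model based on density) continuum model of acetonitrile at B3LYP-D3(BJ)/def2-SVP, in electronic energy, raises the barrier, counted from the reactant at its lowest located minimum, by 1.8 kcal/mol.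

Where does the step lead? The opening shows a reaction energy of -1.7 kcal/mol at B3LYP-D3(BJ)/def2-SVP in the gas phase, in electronic energy, between the minima at the two ends of the path. It also shows a reaction energy of 0.7 kcal/mol at ωB97M-V/def2-TZVP//B3LYP-D3(BJ)/def2-SVP in the gas phase, in electronic energy, between the minima at the two ends of the path.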